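The reaction as drawn is `CC(=O)[N-:3]/[N+:2](C)=[N:5]/C(F)(F)F.N#CC[C:7]#[CH:6]>>CC(=O)[N:3]1[N:2](C)[N:5](C(F)(F)F)[CH:6]=[C:7]1CC#N`. N3 bears the acetyl group and a formal negative charge. N2 bears a methyl group and a formal positive charge, and N5 bears the trifluoromethyl group. On the other molecule, C6 is the terminal carbon with its hydrogen, while C7 carries the cyanomethyl group.

What kind of step is this?

The step drawn here, read from left to right, is a 1,3-dipolar cycloaddition of an azimine to an alkyne.

Which bonds must change? N5-C6 and N3-C7 are the two new bonds, and N5-N2 drops to a single bond. The product holds a ring of five atoms: N3, N2, N5, C6 and C7. C6 and C7 remain joined there by a double bond.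

How high should the climb be? The forecaster reasoned that the acetyl group delocalized the negative charge on N3 into its carbonyl. It reasoned that the trifluoromethyl group lowered the frontier orbitals of the dipole. Such a stabilised dipole should be less reactive than a bare azimine. The forecaster judged the alkyne only mildly activated by the remote cyano group. The forecaster thought that bending the linear alkyne carbons would add a further price. From these costs the forecaster inferred its figure for the barrier.

And how far down should the step go? The forecaster reasoned that two strong new bonds would replace a weak nitrogen-nitrogen pi bond and one alkyne pi bond. That exchange should release a great deal of energy. The forecaster expected the loss of the delocalization in the dipole to pay some of it back. The forecaster concluded that the step would be clearly exothermic.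

What does the calculation say about the climb? What follows is electronic energy at ωB97M-V/def2-TZVP on geometries from B3LYP-D3(BJ)/def2-SVP in the gas phase wherever nothing else is named, with each barrier counted from the separated molecules. The saddle point stands at a barrier in electronic energy above the separated molecules at ωB97M-V/def2-TZVP//B3LYP-D3(BJ)/def2-SVP in the gas phase that comes to 10.1 kcal/mol. The blind forecast of 19.0 kcal/mol for the barrier in electronic energy above the separated molecules at ωB97M-V/def2-TZVP//B3LYP-D3(BJ)/def2-SVP in the gas phase came out 8.9 kcal/mol too high.

Does the starting point of the count matter? The two partners also form a complex, and this second starting point brings a barrier in electronic energy above the complex of the two partners at ωB97M-V/def2-TZVP//B3LYP-D3(BJ)/def2-SVP in the gas phase that comes to 19.7 kcal/mol. The two zeros can also be set side by side on the level of the geometries. Counted from the complex of the two partners the barrier in electronic energy at B3LYP-D3(BJ)/def2-SVP in the gas phase is 13.1 kcal/mol higher than counted from the separated molecules. One caution: in a basis of this size each partner borrows the other's basis functions once the two are close, which lowers the complex and the transition state by a few kcal/mol against the separated molecules (basis-set superposition).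

What do other levels give for the same saddle point? On the geometries optimised at B3LYP-D3(BJ)/def2-SVP, the saddle point's and those of the minima on both sides, the barrier in electronic energy above the separated molecules in the gas phase comes to 3.5 kcal/mol at B3LYP-D3(BJ)/def2-SVP, 5.1 kcal/mol at M06-2X/6-31G(d), 7.6 kcal/mol at PBE0-D3(BJ)/def2-TZVP, 12.4 kcal/mol at ωB97X-D/def2-TZVP and 10.1 kcal/mol at ωB97M-V/def2-TZVP. Step by step, going from B3LYP-D3(BJ)/def2-SVP to M06-2X/6-31G(d)//B3LYP-D3(BJ)/def2-SVP, in electronic energy in the gas phase, raises the barrier, counted from the separated molecules, by 1.6 kcal/mol. Next, going from B3LYP-D3(BJ)/def2-SVP to PBE0-D3(BJ)/def2-TZVP//B3LYP-D3(BJ)/def2-SVP, in electronic energy in the gas phase, raises the barrier, counted from the separated molecules, by 4.1 kcal/mol. Finally, going from B3LYP-D3(BJ)/def2-SVP to ωB97X-D/def2-TZVP//B3LYP-D3(BJ)/def2-SVP, in electronic energy in the gas phase, raises the barrier, counted from the separated molecules, by 8.9 kcal/mol.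

What does a continuum medium do to the count? Going from the gas phase to a conductor-like polarizable continuum model of acetonitrile at B3LYP-D3(BJ)/def2-SVP, in electronic energy, raises the barrier, counted from the separated molecules, by 5.0 kcal/mol, and going from the gas phase to the SMD (solvation model based on density) continuum model of acetonitrile at B3LYP-D3(BJ)/def2-SVP, in electronic energy, raises the barrier, counted from the separated molecules, by 4.5 kcal/mol. For the second medium, going from the gas phase to a conductor-like polarizable continuum model of toluene at B3LYP-D3(BJ)/def2-SVP, in electronic energy, raises the barrier, counted from the separated molecules, by 2.7 kcal/mol, and going from the gas phase to the SMD (solvation model based on density) continuum model of toluene at B3LYP-D3(BJ)/def2-SVP, in electronic energy, raises the barrier, counted from the separated molecules, by 1.9 kcal/mol.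

Where does the step lead? The step ends with a reaction energy in electronic energy between the separate, relaxed molecules of the two sides at ωB97M-V/def2-TZVP//B3LYP-D3(BJ)/def2-SVP in the gas phase that comes to -69.6 kcal/mol. The blind forecast of -40.0 kcal/mol for the reaction energy in electronic energy between the separate, relaxed molecules of the two sides at ωB97M-V/def2-TZVP//B3LYP-D3(BJ)/def2-SVP in the gas phase came out 29.6 kcal/mol too high. The path itself closes with a reaction energy in electronic energy between the minima at the two ends of the path at ωB97M-V/def2-TZVP//B3LYP-D3(BJ)/def2-SVP in the gas phase that comes to -59.6 kcal/mol. The same path also has a reaction energy in electronic energy between the minima at the two ends of the path at B3LYP-D3(BJ)/def2-SVP in the gas phase that comes to -57.6 kcal/mol.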